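How high is the barrier of this step, and how long are its two changing bonds at the transition state?

Let us take it patiently and begin with what the forecaster could see. It saw the structures, the bonds that change and the question, and it saw none of the computed numbers. Here is the step as drawn: `Cc1[c:2](c(n(n1)CC)C(=O)NCc1ccc(cc1)C(C)(C)C)[Cl:7].c1[n-:9]ccc1>>CC(c1ccc(cc1)CNC(=O)c1n(CC)nc(C)[c:2]1-[n:9]1cccc1)(C)C.[Cl-:7]`. As drawn, the step is an attack of an anion at a halogen-bearing aromatic carbon. Read the drawing slowly. C2 belongs to a five-membered ring with two nitrogens, and it bears Cl7. The amide group stands on one ring carbon next to C2, and a methyl group stands on the other. N9 is the anionic nitrogen of the pyrrolide. C2-N9 forms and C2-Cl7 breaks.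

Now follow the forecaster's thinking. The forecaster reasoned that the ring nitrogens could not accept negative charge from attack at C2. It expected the neighbouring amide carbonyl to be the only real help. It expected one concerted displacement with no true adduct. The forecaster judged the pyrrolide to be a poor nucleophile because its charge would be spread over its ring. The two partners should bind strongly in the gas phase through the amide hydrogen, and that binding would be lost at the transition state. Poor activation, a weak nucleophile and the lost binding should all push the barrier up. The transition state should be fairly advanced because C2 would have to pyramidalise substantially. The forecaster expected C2-N9 to be well developed. It expected C2-Cl7 to be clearly stretched, since chloride would depart in concert.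

Now we can turn to the calculation. Gas-phase electronic energy is meant, counted from the complex of both partners. OrbMol v2 (a neural network potential) yielded the structures and energies. For the balance of the whole step, the calculation arrives at a reaction energy of -37.3 kcal/mol, from one end of the path to the other, with the products together as one complex. The question you asked comes next, and the answer is a barrier of 29.3 kcal/mol. The blind forecast of 33.0 kcal/mol for the barrier lay 3.7 kcal/mol too high. One arrangement and conformer of the partners was followed, and a lower one is not ruled out.

Let us look at the geometry now. The charges and the Wiberg bond orders were computed with GFN2-xTB. Take the forming bond, and begin with the product, which has C2-N9 at 1.41 Å in the path's last minimum. The optimised saddle point carries a bond order of 0.44 for C2-N9 at the saddle and shows C2-N9 at 1.90 Å at the saddle. The forecast of 1.80 Å for C2-N9 turned out 0.10 Å too short.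

The carbon-chlorine bond remains. The reactant side has C2-Cl7 of length 1.72 Å at the reactant end of the path. The saddle point carries a bond order of 0.83 for C2-Cl7 at the saddle point and shows C2-Cl7 of length 1.84 Å in the transition structure. The forecast of 2.20 Å for C2-Cl7 proved 0.36 Å too long. The potential stands in for ωB97M-V with def2-TZVPD. To agree with DFT on similar steps, the energy of the saddle point was lowered by three tenths of a kcal/mol. Not drawn is a hydrogen bond at the start, from a hydrogen on nitrogen of the substrate to N9.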